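`Clc1cccc([C:2]2=[CH:8][C:6](=[O:9])[C:5](=[O:10])[O:4]2)c1>>Clc1cccc([C:2]([CH:8]=[C:6]=[O:9])=[O:4])c1.[C-:5]#[O+:10]`

`FC(F)[C:2]1=[CH:8][C:6](=[O:9])[C:5](=[O:10])[O:4]1>>FC(F)[C:2]([CH:8]=[C:6]=[O:9])=[O:4].[C-:5]#[O+:10]`

The two reactions shown share their class: either one, taken from left to right as drawn, is a loss of carbon monoxide from a furan-2,3-dione to an alpha-oxoketene.

Both reactions share one core: a single molecule on the left-hand side, built on a five-membered ring of four carbons and one oxygen. The right-hand side of each holds two molecules, an open-chain alpha-oxoketene and carbon monoxide. Going round the ring, the atoms are O4, C5, C6, C8 and C2, with O10 on C5 and O9 on C6. Two ring bonds are gone on the right-hand side, O4-C5 and C5-C6, so C5 and O10 stand apart as carbon monoxide. No new pair of atoms is joined. The right-hand side differs in its multiple bonds: O4-C2 rises to a double bond, C6-C8 rises to a double bond, C5-O10 rises to a triple bond, and C8-C2 drops to a single bond. The one change between the reactions is the group on C2. The 3-chlorophenyl member carries a benzene ring there, with its chlorine in the meta position. The difluoromethyl member carries a single carbon bearing two fluorines and one hydrogen. On both sides of each reaction, that group stands directly on C2, an atom whose bonds change.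

What is compared throughout is the electronic reaction energy in the gas phase; right-hand side less left-hand side, taken between the separate, relaxed molecules of the two sides: that is either member's reaction energy; lower means more negative or less positive, and a lower member is named only where the two differ by more than 1.0 kcal/mol; structures are not part of the comparison: reactants and products are those optimised at B3LYP-D3(BJ)/def2-SVP for both levels.

At M06-2X/def2-TZVP the reaction energy of the 3-chlorophenyl member is 14.6 kcal/mol and that of the difluoromethyl member 10.0 kcal/mol; the two differ by 4.6 kcal/mol, with the difluoromethyl member the lower.

The reaction energies at ωB97M-V/def2-TZVP are 13.8 kcal/mol (the 3-chlorophenyl member) and 9.9 kcal/mol (the difluoromethyl member); the two differ by 3.9 kcal/mol, with the difluoromethyl member the lower.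

The difluoromethyl member's reaction energy less the 3-chlorophenyl member's equals the energy of an exchange on paper, in which the difluoromethyl member's reaction runs forwards and the 3-chlorophenyl member's backwards.

The shifts from M06-2X/def2-TZVP to ωB97M-V/def2-TZVP are -0.8 kcal/mol (the 3-chlorophenyl member) and -0.1 kcal/mol (the difluoromethyl member); the difference reads -4.6 kcal/mol at M06-2X/def2-TZVP and -3.9 kcal/mol at ωB97M-V/def2-TZVP and so changes by 0.7 kcal/mol.

Within the class (345 counted pairs from 238 reactions), the median shift of a reaction energy is 0.6 kcal/mol in size, the median change of a difference 0.2 kcal/mol; eight in ten differences change by 0.7 kcal/mol or less; a lower member can be named at M06-2X/def2-TZVP in 197 pairs: at ωB97M-V/def2-TZVP the same member is lower in 184, the other in none, and the call is too close in 13; that count includes this pair.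

Given a further pair from this class, the difference at M06-2X/def2-TZVP is kept as the estimate at ωB97M-V/def2-TZVP, with 0.7 kcal/mol either way covering eight cases out of ten; the lower member stays the lower in 184 of 197 pairs that can be ranked; one reaction energy alone shifts by 0.6 kcal/mol in the median, at least double the 0.2 kcal/mol of a difference; whether either level is right in itself, these counts do not say.

This pair's own difference changes by 0.7 kcal/mol between the two settings, within the rule's 0.7 kcal/mol; and the difluoromethyl member keeps the lower reaction energy from M06-2X/def2-TZVP to ωB97M-V/def2-TZVP.

How often such an estimate holds was counted on some computed cases of the class; for further cases it may hold less often.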